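Three bonds are at stake in `N#CCCC[C:1](CCCC#N)=[O+:9][O-:2].[NH3:3]>>N#CCCC[C:1](CCCC#N)([O:9][OH:2])[NH2:3]`: C1-N3 and O2-H3 have to form, and N3-H3 has to break. As drawn, from left to right, this step is an addition of an N-H bond across a carbonyl oxide. A sceptic starts with what the drawing alone can vouch for. C1 carries two identical chains, each ending in a cyano group, and on the left it is double-bonded to O9, which bears a formal positive charge. O2 is bonded to O9 and bears a formal negative charge. N3 is the nitrogen of ammonia, and H3 is one of its three hydrogens. On the right, C1 has four single bonds, one of them to N3, and the former H3 stands on O2. C1-O9 drops to a single bond, and both formal charges are gone.

All of that is bookkeeping. What the atoms do between the two sides is still open. Claims about energy need their terms stated: the level is B3LYP-D3(BJ)/def2-SVP in the gas phase, the energies are given in electronic energy and a barrier is counted from the complex of the two partners, unless something else is named. The same goes for bond orders: the charges are IAO charges and the bond orders are of Wiberg's kind, in the IAO basis.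

What separates C1 from N3, and H3 from O2, near the start of the stretch in which the bonds change? 1% of the way along the stretch of the path in which the bonds change, the electronic energy at B3LYP-D3(BJ)/def2-SVP in the gas phase lies 2.3 kcal/mol above the complex of the two partners; C1-N3 measures 2.39 Å (bond order 0.12), O2-H3 measures 2.08 Å (0.05), N3-H3 measures 1.03 Å (0.88).

Now the saddle point itself: where does the transition state lie? 39% of the stretch of the path in which the bonds change lies before the transition state. How high is that point? The calculation finds a barrier of 4.9 kcal/mol at B3LYP-D3(BJ)/def2-SVP in the gas phase, in electronic energy, above the complex of the two partners. Beside it stands a barrier of 5.9 kcal/mol at ωB97M-V/def2-TZVP//B3LYP-D3(BJ)/def2-SVP in the gas phase, in electronic energy, above the complex of the two partners. And how far have the bonds changed there? At the transition state the three forming and breaking bonds stand, on average, at 21% of their change in bond order; under 40% counts as early and over 60% as late, so it is early; the per cent of the stretch measures something else, the place on the way. Which has come further at the transition state, C1-N3 or N3-H3? C1-N3 is further along than N3-H3 at the transition state. Does the same test separate N3-H3 from O2-H3? N3-H3 and O2-H3 are about equally far along at the transition state.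

Do the bonds change together or one after the other? Along the path C1-N3 changes before N3-H3, and along the path O2-H3 and N3-H3 change together. Can that sequence be pinned to a place on the stretch for C1-N3? C1-N3 reaches half of its change at 49% of the stretch of the path in which the bonds change. And for N3-H3? N3-H3 reaches half of its change at 72% of that stretch. Along the path the bonds change in one stage.

Now to H3 and its two neighbours, N3 and O2: how do they stand further along the stretch? 51% of the way along the stretch of the path in which the bonds change, the electronic energy at B3LYP-D3(BJ)/def2-SVP in the gas phase lies 4.1 kcal/mol above the complex of the two partners; C1-N3 measures 1.88 Å (bond order 0.54), O2-H3 measures 1.69 Å (0.18), N3-H3 measures 1.08 Å (0.74). At 51% of that stretch the path is not yet at its end: the energy there lies 35.0 kcal/mol above the minimum at the product end of the path. The step comes to a reaction energy of -30.9 kcal/mol at B3LYP-D3(BJ)/def2-SVP in the gas phase, in electronic energy, between the minima at the two ends of the path.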